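`CCOC(=O)[C:1]1=[C:6](C)[CH2:8][S@@:5](=O)[O:9][CH2:3]1>>CCOC(=O)[C:1]([C:6](C)=[CH2:8])=[CH2:3].O=[S:5]=[O:9]`

`COC(=O)[C:1]1=[C:6](C)[CH2:8][S@@:5](=O)[O:9][CH2:3]1>>COC(=O)[C:1]([C:6](C)=[CH2:8])=[CH2:3].O=[S:5]=[O:9]`

The two reactions shown share their class: either one, taken from left to right as drawn, is a retro-hetero-Diels-Alder loss of sulfur dioxide from a sultine to a diene.

Both reactions have the same six-membered ring on the left-hand side, and the same atoms change their bonds in each. The left-hand side of either reaction is one sultine, whose ring runs through C1, C6, C8, S5, O9 and C3 and closes back on C1; C1 and C6 share the ring's double bond, C6 bears a methyl group, and S5 carries a second oxygen outside the ring. The right-hand side holds an open-chain diene and sulfur dioxide, which contains S5 and O9. Gone on the right-hand side are the single bonds C8-S5 and C3-O9. New there are double bonds in place of single ones: C8-C6 and C1-C3 in the diene, whose two methylene ends are C8 and C3, and O9-S5 in sulfur dioxide. C6-C1, the double bond of the ring, drops to a single bond. The one group that is changed is the ester on C1: the ethoxycarbonyl member has an ethyl group on the ester's single-bonded oxygen, the methoxycarbonyl member a methyl group. On each side the ester's carbonyl carbon is bonded directly to C1, an atom whose bonds change, and the ethyl or methyl group lies three bonds from C1.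

The four numbers rest on the structures optimised at B3LYP-D3(BJ)/def2-SVP, on which the harmonic frequencies are computed at the same level; lower means more negative or less positive, and a lower member is named only where the two differ by more than 1.0 kcal/mol; only the kind of energy changes; level and medium stay B3LYP-D3(BJ)/def2-SVP and the gas phase; one definition serves both members: right-hand side less left-hand side, taken between the separate, relaxed molecules of the two sides; the conditions behind a free energy are an ideal gas at 1 atm for each molecule, and 298.15 K; one molecule ends as two in both reactions: translation and rotation are gained at the cost of vibration, a gain of entropy that the free energy counts and the electronic energy does not. For the reaction energy in electronic energy the calculation returns 18.9 kcal/mol for the ethoxycarbonyl member and 16.9 kcal/mol for the methoxycarbonyl member; the two differ by 2.0 kcal/mol, with the methoxycarbonyl member the lower. The ethoxycarbonyl member's reaction energy in free energy amounts to 3.0 kcal/mol, the methoxycarbonyl member's to 1.0 kcal/mol; the methoxycarbonyl member's reaction energy is the lower of the two, by 2.0 kcal/mol. The difference, the methoxycarbonyl member's reaction energy less the ethoxycarbonyl member's, is itself a reaction energy: that of a formal exchange, the methoxycarbonyl member's reaction run forwards and the ethoxycarbonyl member's run backwards. Between electronic energy and free energy the shifts in reaction energy are -15.9 kcal/mol for the ethoxycarbonyl member, -15.9 kcal/mol for the methoxycarbonyl member: the difference stays at -2.0 kcal/mol, the same to the tenth. From 266 reactions of this class 306 pairs were formed and counted: by size, reaction energies shift by 16.2 kcal/mol in the median and differences change by 0.4 kcal/mol; eight in ten differences change by no more than 0.7 kcal/mol; 159 pairs can be ranked in electronic energy, and in free energy the ranking is unchanged in 138, reversed in none and lost, as too close, in 21; this pair was itself counted for the class. For a pair of the class that was not counted, the difference in electronic energy serves as the estimate in free energy, to within 0.7 kcal/mol eight times out of ten; in 138 of the 159 ranked pairs the lower member stays the same; single reaction energies are shifted at least twice as much, 16.2 kcal/mol against 0.4 kcal/mol in the median; whether the harmonic treatment is right in itself, these counts do not say. In this pair the difference is the same to the tenth at both settings, within the rule's 0.7 kcal/mol; the methoxycarbonyl member stays the lower member, in electronic energy and in free energy.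

How often such an estimate holds was counted on some computed cases of the class; for further cases it may hold less often.

Oxidised sulfur needs a larger basis than def2-SVP. B3LYP-D3(BJ)/def2-SVP puts the electronic reaction energies too high: on the same geometries ωB97M-V/def2-TZVP gives +12.1 kcal/mol for the ethoxycarbonyl member and +9.9 kcal/mol for the methoxycarbonyl member. In free energy that makes -3.8 kcal/mol for the ethoxycarbonyl member and -6.0 kcal/mol for the methoxycarbonyl member, which is downhill, not uphill.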